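The forecaster's first look fell on this drawing: `COC(=O)CC[S:9]C.C#C[CH2:4][Br:8]>>C#C[CH2:4][S@@+:9](C)CCC(=O)OC.[Br-:8]`. The forecaster thought that a neutral sulfide should meet a bromide that would leave as an anion, so that charge would be created along the path.

I stop there and read the drawing myself. S9 carries a methyl group and a chain. Two methylene carbons lie between S9 and the ester group at the end of that chain. C4 is a methylene carbon with the alkyne on one side and Br8 on the other. S9-C4 forms and C4-Br8 breaks. S9 ends with three carbon neighbours and a positive formal charge, and Br8 leaves as bromide. That much I can commit to from the structures alone.

The step drawn here, read from left to right, is a bimolecular alkylation of a sulfide by an alkyl halide to a sulfonium salt. Partner A is `COC(=O)CC[S:9]C`, which bears S9, and partner B is `C#C[CH2:4][Br:8]`, which bears C4 and Br8.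

Back to the forecast, while I still have no number in front of me. The forecaster reasoned that the polar medium should stabilise the separating charge. The forecaster reasoned that a primary carbon should leave the approach from the back open. The forecaster expected the neighbouring triple bond to overlap with C4 at the transition state and lower the barrier. Bromide was expected to be a good leaving group. The forecaster judged that the ester would sit too far away to influence the sulfur. It reasoned that S9 should behave as an ordinary sulfide, soft but not especially strong as a nucleophile. The forecaster guessed one figure for the barrier, counted from the complex of the two partners.

Then the geometry. The forecaster expected a neutral sulfur and a good leaving group to give a roughly synchronous transition state. The forecaster guessed one length for S9-C4 and the same length for C4-Br8. The forecaster concluded that the transition state should be central.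

Now I turn to the calculation and take one item at a time. The path runs in one stage. I go to the saddle point, where the computed structure has a single imaginary frequency of 342i cm-1.

I begin with the bond that is there at the start, and I read C4-Br8 at 2.00 Å at the reactant end of the path. Now the saddle point itself: the optimised structure has S9-C4 at 2.53 Å at the transition state. The forecast of 2.45 Å for S9-C4 was 0.08 Å too short, which counts as a hit. The bromine end shows C4-Br8 at 2.57 Å. The forecast of 2.45 Å for C4-Br8 was 0.12 Å too short, which counts as a hit. Where does the new bond settle? I find S9-C4 at 1.85 Å at the product end of the path.

I need a yardstick next, and I fix it here: by bond order is meant the Wiberg bond order in the IAO basis, by charge the IAO charge, at B3LYP-D3(BJ)/ma-def2-SVP (with p functions on hydrogen). How far have the two bonds come? The saddle point carries an S9-C4 bond order of 0.36 at the transition state and a C4-Br8 bond order of 0.40. S9-C4 has covered 37% of the way to its product bond order. C4-Br8 has covered 57% of the way to its product bond order. The two forming and breaking bonds have made 47% of their change in bond order on average. I also note a synchronicity of 0.79 at the transition state. The blind forecast that the transition state would be central holds: this is a central transition state.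

Energies are the next question, and I settle their ground once: unless something else is named, an energy here is a free energy (harmonic, 1 M) at ωB97M-V/def2-TZVP on geometries from B3LYP-D3(BJ)/ma-def2-SVP (with p functions on hydrogen) in a conductor-like polarizable continuum model of acetonitrile, and a barrier is counted from the complex of the two partners; the geometries were optimised in that medium too.

Which orbitals meet? I take the occupied level on the sulfur partner and find the HOMO of partner A at -6.3 eV at B3LYP-D3(BJ)/ma-def2-SVP (with p functions on hydrogen). On the bromide partner I take the empty level and find the LUMO of partner B at -1.5 eV at B3LYP-D3(BJ)/ma-def2-SVP (with p functions on hydrogen). I set the two possible pairings side by side. The gap from the HOMO of partner A to the LUMO of partner B at B3LYP-D3(BJ)/ma-def2-SVP (with p functions on hydrogen), 4.8 eV, is smaller than the gap from the HOMO of partner B to the LUMO of partner A at B3LYP-D3(BJ)/ma-def2-SVP (with p functions on hydrogen), 7.4 eV.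

What does it cost to bring the partners to the saddle point? I write the ledger down in one line. The 0.8 kcal/mol of electronic energy to distort partner A, the 19.6 kcal/mol of electronic energy to distort partner B and the electronic interaction energy of -13.0 kcal/mol between them add up to the barrier of 7.4 kcal/mol in electronic energy above the separated molecules at B3LYP-D3(BJ)/ma-def2-SVP (with p functions on hydrogen) in a conductor-like polarizable continuum model of acetonitrile.

I look at the far end of the path before I close the matter, and there I note a reaction energy in free energy (harmonic, 1 M) between the minima at the two ends of the path at ωB97M-V/def2-TZVP//B3LYP-D3(BJ)/ma-def2-SVP (with p functions on hydrogen) in a conductor-like polarizable continuum model of acetonitrile that comes to -3.6 kcal/mol.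

One item remains, the climb itself, and for it the calculation gives a barrier in free energy (harmonic, 1 M) above the complex of the two partners at ωB97M-V/def2-TZVP//B3LYP-D3(BJ)/ma-def2-SVP (with p functions on hydrogen) in a conductor-like polarizable continuum model of acetonitrile that comes to 22.2 kcal/mol. The blind forecast of 19.0 kcal/mol for the barrier in free energy (harmonic, 1 M) above the complex of the two partners at ωB97M-V/def2-TZVP//B3LYP-D3(BJ)/ma-def2-SVP (with p functions on hydrogen) in a conductor-like polarizable continuum model of acetonitrile was 3.2 kcal/mol too low.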